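The 3-furyl member: `Fc1ccc([C:6]#[N+:9][CH2-:7])cc1.c1cc(C[C:4]#[CH:8])co1>>Fc1ccc([C:6]2=[N:9][CH2:7][CH:8]=[C:4]2Cc2ccoc2)cc1`

The methoxymethyl member: `Fc1ccc([C:6]#[N+:9][CH2-:7])cc1.COCC[C:4]#[CH:8]>>COCC[C:4]1=[CH:8][CH2:7][N:9]=[C:6]1c1ccc(F)cc1`

Read from left to right, both reactions drawn here are of one class: each is a 1,3-dipolar cycloaddition of a nitrile ylide to an alkyne.

In both reactions the nitrile ylide is the same molecule: a para-fluorophenyl ring on C6, C6 triply bonded to the positively charged N9, and N9 bonded to the methylene carbon C7, which carries the negative charge as drawn. The partner in both is a terminal alkyne, with the triple bond C4-C8, a hydrogen on C8 and a methylene carbon on C4. Two bonds form in each reaction: C6-C4 joins the aryl-bearing end of the ylide to the substituted alkyne carbon, and C7-C8 joins the methylene end of the ylide to the terminal alkyne carbon. As drawn, no bond breaks. The one group that is changed stands on the methylene carbon attached to C4, two bonds from that reacting atom. In the 3-furyl member this carbon carries the 3-furyl group, a five-membered ring of four carbons and one oxygen; in the methoxymethyl member it carries the methoxymethyl group, a methylene carbon bearing a methyl ether oxygen. Each product is a five-membered ring of C6, N9, C7, C8 and C4, with C6 doubly bonded to N9, C7 a methylene carbon, and C8 doubly bonded to C4. The para-fluorophenyl ring remains on C6 and the side chain on C4.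

Both levels use one set of geometries, optimised at B3LYP-D3(BJ)/def2-SVP; all barriers here are electronic energies in the gas phase; a gap is called only where it is larger than 1.0 kcal/mol; the two barriers have the same kind of zero: the separated molecules.

At B3LYP-D3(BJ)/def2-SVP, the 3-furyl member has a barrier of 3.7 kcal/mol and the methoxymethyl member one of 6.2 kcal/mol: the two lie 2.5 kcal/mol apart, and the 3-furyl member has the lower barrier.

At B3LYP-D3(BJ)/def2-TZVP one finds a barrier of 5.8 kcal/mol for the 3-furyl member and of 8.1 kcal/mol for the methoxymethyl member: the two lie 2.3 kcal/mol apart, and the 3-furyl member has the lower barrier.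

Between B3LYP-D3(BJ)/def2-SVP and B3LYP-D3(BJ)/def2-TZVP the two barriers move by +2.1 kcal/mol (the 3-furyl member) and +1.9 kcal/mol (the methoxymethyl member); the methoxymethyl member's barrier less the 3-furyl member's makes a gap of +2.5 kcal/mol before the change and of +2.3 kcal/mol after, a move of 0.2 kcal/mol.

Taking the counted pairs of the class together, 136 pairs of 153 reactions, the sizes of the moves have these medians: 1.6 kcal/mol for a barrier, 0.3 kcal/mol for a gap; for eight of ten gaps the move is 0.6 kcal/mol or less; the order that is called at B3LYP-D3(BJ)/def2-SVP, in 99 pairs, stands at B3LYP-D3(BJ)/def2-TZVP in 87, is turned round in none and is too close to call in 12; the count takes in this pair too.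

For a further pair of this class, the gap at B3LYP-D3(BJ)/def2-TZVP is usually found within 0.6 kcal/mol of the gap at B3LYP-D3(BJ)/def2-SVP; a barrier by itself moves by 1.6 kcal/mol in the median, at least twice as far as a gap (0.3 kcal/mol); how true either level is lies outside these numbers.

This pair's own move of the gap, 0.2 kcal/mol, lies within the 0.6 kcal/mol that covers eight cases of ten; the order of the two holds, with the 3-furyl member the lower at B3LYP-D3(BJ)/def2-SVP as at B3LYP-D3(BJ)/def2-TZVP.

How often such an estimate holds was counted on some computed cases of the class; for further cases it may hold less often.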